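Start with the groups on the drawn molecules. In the nitrile oxide `Cl[C:4]#[N+:8][O-:3]`, a chlorine sits on C4, and a triple bond ties C4 to N8. N8 carries a formal plus charge and holds O3, a terminal oxygen with a formal minus charge. In the nitrile `COC[C:2]#[N:7]`, C2 carries a methylene group, that methylene carries a methoxy group, and a triple bond ties C2 to the terminal nitrogen N7. The drawn product is `COC[c:2]1[o:3][n:8][c:4](Cl)[n:7]1`. As drawn, from left to right, this step is a 1,3-dipolar cycloaddition of a nitrile oxide to a nitrile.

The nitrile oxide supplies a chain of three reacting atoms: O3, N8 and C4. The nitrile supplies two: C2 and N7. Two bonds form. C4-N7 joins the carbon end of the chain to the nitrile nitrogen, and O3-C2 joins the oxygen end of the chain to the nitrile carbon. At the saddle point the reacting atoms, C2, O3, N8, C4 and N7, form a ring of five atoms. With the drawn product written in its alternating form, the triple bond C4-N8 drops to a double bond, and the triple bond N7-C2 drops to a double bond. N8-O3 is drawn as a single bond on both sides. The formal charges on N8 and O3 stand on the left side of the drawing alone. The carbon-chlorine bond and the bonds within the methoxymethyl group are the same on both sides. New in the product is a five-membered ring of two carbons, two nitrogens and one oxygen, where C4 holds the chlorine between N7 and N8, and C2 holds the methoxymethyl group between N7 and O3.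

Counted from the separated molecules; in this class two molecules meet at the saddle point; all at B3LYP-D3(BJ)/def2-SVP in the gas phase, the geometries and harmonic frequencies too. The energy that vibrations keep at absolute zero, the zero-point energy, differs between starting point and saddle point: that difference is added. The barrier goes from 5.4 kcal/mol in electronic energy to 6.2 kcal/mol with zero-point energy: by +0.8 kcal/mol. 56 reactions counted for the class: a median correction of +0.7 kcal/mol, four in five between +0.4 kcal/mol and +1.2 kcal/mol. A margin of 0.5 kcal/mol around the electronic barrier plus 0.7 kcal/mol took in at least four in five of these reactions: keep it for a further reaction. 5.4 kcal/mol plus 0.7 kcal/mol makes 6.1 kcal/mol; computed: 6.2 kcal/mol; the gap, 0.1 kcal/mol, lies inside the margin.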